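The part that moves in each molecule below is a single bond joining a fluorinated benzene ring to a fused heteroaromatic ring system. Your question was how the barriers rank, and the drawings give us a place to begin before any energy appears. Both energies and geometries come from OrbMol v2, a neural network potential. Here are the molecules, each with its axis named.

Compound P, `Fc1c[c:1]([F:5])[c:7](-[c:4]2[c:2]([NH2:3])n3ncnc3n[c:6]2Cl)[c:8](F)c1`, turns about C4-C7. C7 sits in a benzene ring, and C4 sits in a pyrimidine ring fused to a triazole ring. A further fluorine lies on the far side of the benzene ring, opposite C7.

Compound Q, `Cn1ncnc1C[O:13][c:16]1nn2c(-c3ccccc3F)nnc[c:10]2[c:15]1-[c:9]1[c:11]([F:12])ccc[c:14]1F`, turns about C15-C9. C9 sits in a benzene ring whose far side carries hydrogens alone, and C15 is a carbon of a fused pair of nitrogen-bearing rings. A methylated triazole ring hangs from O13 through a methylene link, and a fluorophenyl group sits at the far end of the fused pair.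

Compound R, `CC(C)[C@@H](C)N[c:17]1c2nccnc2n[c:20]([O:22]C)[c:24]1-[c:19]1[c:18]([F:23])cc(F)c[c:21]1F`, turns about C24-C19. C19 sits in a benzene ring with a further fluorine opposite it, and C24 sits in a pyridine ring fused to a pyrazine ring. A branched alkyl chain hangs from the nitrogen on C17.

Each shows a turn around the bond that joins two aromatic rings, through the flat form. At the top of that passage the atoms flanking the axis meet edge to edge, and each molecule has a pair of such edges. Ask of every edge which atoms meet and what they carry.

Begin with the first drawing. Of the four atoms beside the axis of compound P, C8 bears a fluorine, C1 bears a fluorine, C2 bears an amino group and C6 bears a chlorine. At the saddle point C2 of compound P faces C1 and C6 faces C8. In the first minimum the angle between the two ring planes of compound P is about 75°, at the transition state 8°, in the second minimum about 75°. At the saddle point, where C2 of compound P meets C1, H3···F5 is down to 1.99 Å.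

Compound Q reads the same way. Of the four atoms beside the axis of compound Q, C14 bears a fluorine, C11 bears a fluorine, C16 bears an ether oxygen and C10 belongs to a fused ring. At the transition state C16 of compound Q faces C11 and C10 faces C14. At the saddle point the angle between the two ring planes of compound Q comes to 0°; it is about 50° in the first minimum and about 50° in the second minimum. Where C16 of compound Q passes C11, the nearest approach is O13···F12 at 2.38 Å.

The last drawing follows the same steps. Next to the axis of compound R, C20 bears a methoxy group, C17 bears a nitrogen substituent, C21 bears a fluorine and C18 bears a fluorine. Going through the plane brings C20 of compound R past C18 and C17 past C21. The twist of one ring against the other of compound R goes from about 70° in the first minimum to 5° at the transition state and to about 70° in the second minimum. On the edge where C20 of compound R faces C18, the closest contact at the transition state is O22···F23 at 2.41 Å.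

Now to your question: how do the barriers rank? Numbers mean gas-phase electronic energy, counted from the first minimum. The computation gives a saddle point 34.7 kcal/mol above the start for compound P, and beside it a climb of 13.1 kcal/mol to the saddle point for compound Q. The last path gives a 29.3 kcal/mol barrier for compound R. One starting conformer of each molecule was followed. The end of compound P lies at 0.0 kcal/mol against the start, which counts as level. End minus start of compound Q is 0.2 kcal/mol, too little to call one the lower. End minus start of compound R is 0.0 kcal/mol, too little to call one the lower. The potential mimics ωB97M-V in def2-TZVPD. Now the scope of the calculation. One transition state was computed in each molecule, and others may exist. Placing the barriers side by side answers your question. From the lowest barrier to the highest the order is compound Q, compound R, compound P. Read that ranking with the drawings beside it. These are different molecules, so a gap in barrier need not come from the axis alone.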